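Start with the groups on the reacting atoms in `c1ccc(O[C:1]([CH:10]=[C:5]=[O:3])=[O:4])cc1.C[C:9]#[CH:8]>>C[c:9]1[c:5](=[O:3])[cH:10][c:1](Oc2ccccc2)[o:4][cH:8]1`. In the larger molecule, C1 carries the phenoxy group and the carbonyl oxygen O4. Its neighbour C10 bears one hydrogen and links C1 to the ketene carbon C5, which holds O3. In the alkyne, the methyl group sits on C9, and C8 is the terminal carbon with its hydrogen.

The step drawn here, read from left to right, is a [4+2] cycloaddition of an alpha-oxoketene with an alkyne to a 4H-pyran-4-one.

Which bonds change in the drawing? Two bonds form, O4-C8 and C5-C9, and they close a ring through C1, O4, C8, C9, C5 and C10. C1-C10 rises to a double bond. O4-C1 drops to a single bond, and so does C10-C5, while C8-C9 drops from a triple to a double bond.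

How high is the barrier of this step, and which quantity does that number describe? From which point does the count begin? To fix the terms, what follows is electronic energy at ωB97M-V/def2-TZVP on geometries from B3LYP-D3(BJ)/def2-SVP in the gas phase wherever nothing else is named, with each barrier counted from the separated molecules. The calculation finds a barrier in electronic energy above the separated molecules at ωB97M-V/def2-TZVP//B3LYP-D3(BJ)/def2-SVP in the gas phase that comes to 26.6 kcal/mol.

What happens when that bare energy gains its thermal terms? Zero-point energy is the vibrational energy that a molecule retains even in its lowest quantum state. Once it is included, the saddle point has a barrier in electronic energy with zero-point energy above the separated molecules at ωB97M-V/def2-TZVP//B3LYP-D3(BJ)/def2-SVP in the gas phase that comes to 27.9 kcal/mol.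

Where does enthalpy place the same saddle point? The answer is a barrier in enthalpy above the separated molecules at ωB97M-V/def2-TZVP//B3LYP-D3(BJ)/def2-SVP in the gas phase that comes to 27.3 kcal/mol.

And free energy? Here the step has a barrier in free energy (harmonic, 1 atm) above the separated molecules at ωB97M-V/def2-TZVP//B3LYP-D3(BJ)/def2-SVP in the gas phase that comes to 38.8 kcal/mol.

What does the treatment of the low modes do? That choice yields a barrier in free energy (low modes after Grimme, 1 atm) above the separated molecules at ωB97M-V/def2-TZVP//B3LYP-D3(BJ)/def2-SVP in the gas phase that comes to 39.6 kcal/mol.

What remains is the standard state. Its change brings a barrier in free energy (harmonic, 1 M) above the separated molecules at ωB97M-V/def2-TZVP//B3LYP-D3(BJ)/def2-SVP in the gas phase that comes to 36.9 kcal/mol. With the low modes treated, that standard state carries a barrier in free energy (low modes after Grimme, 1 M) above the separated molecules at ωB97M-V/def2-TZVP//B3LYP-D3(BJ)/def2-SVP in the gas phase that comes to 37.7 kcal/mol.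

Does the count have to begin with the separated molecules? The two partners also form a complex at the reactant end of the path, and from that minimum the saddle point has a barrier in electronic energy above the complex of the two partners at ωB97M-V/def2-TZVP//B3LYP-D3(BJ)/def2-SVP in the gas phase that comes to 29.5 kcal/mol. That zero also carries a barrier in free energy (low modes after Grimme, 1 atm) above the complex of the two partners at ωB97M-V/def2-TZVP//B3LYP-D3(BJ)/def2-SVP in the gas phase that comes to 32.3 kcal/mol.

How far apart do the two zeros lie at the level of the geometries? Counted from the complex of the two partners the barrier in electronic energy at B3LYP-D3(BJ)/def2-SVP in the gas phase is 4.0 kcal/mol higher than counted from the separated molecules. One caution: in a basis of this size each partner borrows the other's basis functions once the two are close, which lowers the complex and the transition state by a few kcal/mol against the separated molecules (basis-set superposition).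

Where does the step lead? The path has a reaction energy in electronic energy between the minima at the two ends of the path at B3LYP-D3(BJ)/def2-SVP in the gas phase that comes to -44.9 kcal/mol. The step has a reaction energy in electronic energy between the minima at the two ends of the path at ωB97M-V/def2-TZVP//B3LYP-D3(BJ)/def2-SVP in the gas phase that comes to -40.2 kcal/mol.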